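`Br[c:1]1o[cH:4][cH:9][cH:7]1.FC[CH:5]=[O:6]`

Six atoms make up the ring in which the bonds change at the transition state, C1, C7, C9, C4, C5 and O6, and the labelled reaction places them: `Br[c:1]1o[cH:4][cH:9][cH:7]1.FC[CH:5]=[O:6]>>FC[C@H:5]1[C@H:4]2O[C@:1](Br)([CH:7]=[CH:9]2)[O:6]1`. The step drawn here, read from left to right, is a hetero-Diels-Alder reaction of a diene with a heterodienophile. C1 carries the bromine, the ring oxygen joins C1 to C4, and C5 is the carbonyl carbon of the aldehyde, with O6 as its oxygen. Two bonds form, C4-C5 and C1-O6. C9-C7 rises to a double bond, C4-C9 drops to a single bond, C7-C1 drops to a single bond, and C5-O6 drops to a single bond. The transition state is exo.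

How high is the barrier of this step? And what does that word refer to, when one saddle point can carry several energies? Before any figure deserves trust, its convention has to be known: unless something else is named, barriers are counted from the separated molecules and given in electronic energy, in the gas phase, at ωB97M-V/def2-TZVP//B3LYP-D3(BJ)/def2-SVP. On that footing the calculation gives a barrier of 20.7 kcal/mol above the separated molecules, in electronic energy at ωB97M-V/def2-TZVP//B3LYP-D3(BJ)/def2-SVP in the gas phase.

Is a bare electronic energy the right quantity to quote? It leaves the vibrations out of account. With zero-point energy included, the step shows a barrier of 22.8 kcal/mol above the separated molecules, in electronic energy with zero-point energy at ωB97M-V/def2-TZVP//B3LYP-D3(BJ)/def2-SVP in the gas phase. The next thing to ask for is the enthalpy, and here the step has a barrier of 21.8 kcal/mol above the separated molecules, in enthalpy at ωB97M-V/def2-TZVP//B3LYP-D3(BJ)/def2-SVP in the gas phase.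

The free energy of activation is the difference in free energy between the transition state and the separated molecules at a given temperature and standard state, the quantity that enters the rate constant of transition state theory. Taking the vibrations as harmonic, the calculation arrives at a barrier of 36.4 kcal/mol above the separated molecules, in free energy (harmonic, 1 atm) at ωB97M-V/def2-TZVP//B3LYP-D3(BJ)/def2-SVP in the gas phase. How much hangs on the treatment of the low modes? The Grimme treatment yields a barrier of 36.5 kcal/mol above the separated molecules, in free energy (low modes after Grimme, 1 atm) at ωB97M-V/def2-TZVP//B3LYP-D3(BJ)/def2-SVP in the gas phase. And how much hangs on the standard state? The harmonic treatment now carries a barrier of 34.5 kcal/mol above the separated molecules, in free energy (harmonic, 1 M) at ωB97M-V/def2-TZVP//B3LYP-D3(BJ)/def2-SVP in the gas phase. The Grimme treatment, on the same standard state, carries a barrier of 34.6 kcal/mol above the separated molecules, in free energy (low modes after Grimme, 1 M) at ωB97M-V/def2-TZVP//B3LYP-D3(BJ)/def2-SVP in the gas phase.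

One level has carried every figure up to now. What do other levels give for the same structures? On the geometries optimised at B3LYP-D3(BJ)/def2-SVP, the saddle point's and those of the minima on both sides, the barrier in electronic energy above the separated molecules in the gas phase comes to 18.5 kcal/mol at B3LYP-D3(BJ)/def2-SVP, 18.2 kcal/mol at M06-2X/6-31G(d), 24.0 kcal/mol at ωB97X-D/def2-TZVP and 20.7 kcal/mol at ωB97M-V/def2-TZVP. A sceptic wants each change stated against the level of the geometries. Going from B3LYP-D3(BJ)/def2-SVP to M06-2X/6-31G(d)//B3LYP-D3(BJ)/def2-SVP, in electronic energy in the gas phase, moves the barrier, counted from the separated molecules, by 0.3 kcal/mol: the two values count as about the same. Next, going from B3LYP-D3(BJ)/def2-SVP to ωB97X-D/def2-TZVP//B3LYP-D3(BJ)/def2-SVP, in electronic energy in the gas phase, raises the barrier, counted from the separated molecules, by 5.5 kcal/mol.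

Where does the step lead?
The path has a reaction energy of 7.3 kcal/mol between the minima at the two ends of the path, in electronic energy at B3LYP-D3(BJ)/def2-SVP in the gas phase. The path has a reaction energy of 0.8 kcal/mol between the minima at the two ends of the path, in electronic energy at ωB97M-V/def2-TZVP//B3LYP-D3(BJ)/def2-SVP in the gas phase.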